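Read as drawn, the two cases share one dipole, `C=C/[CH:9]=[N+:5](\C)[CH2-:7]`: a vinyl group sits on C9, a methyl group sits on N5, and C7 is an unsubstituted methylene end. The alkene of the methoxy member is `CO[CH:6]=[CH2:3]`, and that of the cyanomethyl member is `N#CC[CH:6]=[CH2:3]`. Each alkene has a bare methylene end at C3 and carries its one group on C6. In the methoxy member an oxygen is bonded directly to C6; in the cyanomethyl member a methylene carbon stands between C6 and the cyano group. For the methoxy member the step is drawn as `C=C/[CH:9]=[N+:5](\C)[CH2-:7].CO[CH:6]=[CH2:3]>>C=C[C@H:9]1[N:5](C)[CH2:7][CH2:3][C@H:6]1OC`: C9-C6 forms, C7-C3 forms, and a ring of five atoms closes. The varied group sits on an atom that gains a bond, and nothing else differs.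

From these structures one would expect the group on C6 to decide the barrier. The forecaster reasoned that the dipole would behave like a carbanion and would donate into the alkene's empty orbital. The forecaster reasoned that the cyano group would pull density inductively through the methylene. The methoxy oxygen was expected to donate its lone pair into the double bond and to raise the alkene's empty orbital. The forecaster concluded that the cyanomethyl member should have the lower barrier. The forecaster also judged how wide the gap between the two barriers would be.

Here the level is ωB97M-V/def2-TZVP//B3LYP-D3(BJ)/def2-SVP in the gas phase, energies are told in electronic energy and a barrier is measured from the separated molecules, save where something else is named. Now the direction of the effect. The blind forecast that the cyanomethyl member would have the lower barrier holds: the barrier in electronic energy above the separated molecules at ωB97M-V/def2-TZVP//B3LYP-D3(BJ)/def2-SVP in the gas phase for the methoxy member, 4.8 kcal/mol, is higher than that for the cyanomethyl member, -3.4 kcal/mol. The blind forecast of 3.0 kcal/mol for the gap by which the cyanomethyl member would lie below the other, both barriers taken in electronic energy above the separated molecules at ωB97M-V/def2-TZVP//B3LYP-D3(BJ)/def2-SVP in the gas phase, came out 5.2 kcal/mol too small. Stated from one member to the other, the barrier in electronic energy above the separated molecules at ωB97M-V/def2-TZVP//B3LYP-D3(BJ)/def2-SVP in the gas phase of the cyanomethyl member lies 8.2 kcal/mol below that of the methoxy member. Beside it stands a second pair of barriers: the barrier in electronic energy above the separated molecules at B3LYP-D3(BJ)/def2-SVP in the gas phase for the cyanomethyl member, -7.2 kcal/mol, is lower than that for the methoxy member, 1.5 kcal/mol. Where the step ends, the reaction energy in electronic energy between the separate, relaxed molecules of the two sides at ωB97M-V/def2-TZVP//B3LYP-D3(BJ)/def2-SVP in the gas phase for the cyanomethyl member, -70.7 kcal/mol, is lower than that for the methoxy member, -64.8 kcal/mol.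

The calculation follows an endo transition state in each member, with the reacting atoms in a ring of five. The bond orders are of Wiberg's kind, in the IAO basis and the charges are IAO charges, at B3LYP-D3(BJ)/def2-SVP. Turning to these structures, the transition state is early in both members. The two members are about the same in the share of its change in bond order that C9-C6 has made, the share of its change in bond order that C7-C3 has made, the charge on C9 and the charge on C7, all at the transition state. The charges come next, beginning at the atom that carries the varied group. The charge on C6 at the transition state of the cyanomethyl member, -0.18 e, is more negative than that at the transition state of the methoxy member, 0.03 e. At C3, the methylene end of the alkene, the charge on C3 at the transition state of the cyanomethyl member, -0.30 e, is more positive than that at the transition state of the methoxy member, -0.35 e.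

Does the charge on C3 at the transition state go along with the barrier in this pair?

In this pair the lower barrier in electronic energy above the separated molecules at ωB97M-V/def2-TZVP//B3LYP-D3(BJ)/def2-SVP in the gas phase goes with the less negative charge on C3 at the transition state.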